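The forecaster saw no number of the calculation, neither an energy nor a distance. It saw the structures, the bonds that change, the level, the medium and what was asked. The step as drawn is `CCC[C:4]1=[CH:9][CH2:3][O:6][S@@:2](=O)[CH2:1]1>>CCC[C:4]([CH:9]=[CH2:3])=[CH2:1].O=[S:2]=[O:6]`. As drawn, from left to right, this step is a retro-hetero-Diels-Alder loss of sulfur dioxide from a sultine to a diene.

Walk round the reactant ring and six atoms come up: C1, S2, O6, C3, C9 and C4. The propyl chain stands on C4, and S2 carries a second oxygen outside the ring. C1-S2 and C3-O6 break, so the ring opens at two places and S2 leaves with its two oxygens as sulfur dioxide. C1-C4 rises to a double bond, C9-C3 rises to a double bond and O6-S2 rises to a double bond, while C4-C9 drops to a single bond. What remains of the ring is a diene with the propyl chain on C4.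

How high is the climb, how long are the two breaking bonds at the top, and where on the way does the top lie? The forecaster reasoned that the propyl group would be a weak donor toward the growing C1-C4 double bond, and that this would lower the barrier slightly. The forecaster judged the two breaking bonds to be of very different kind. It reasoned that C3-O6 would be short and polar, and that it would stretch the most relative to its normal length. It reasoned that C1-S2 would be long and soft already, and that it would end up somewhat longer in absolute distance. The forecaster expected the top to lie roughly midway between the two ends of the path.

Now the calculation. It finds a saddle point with a single imaginary frequency of 370i cm-1. The path has a single stage. At the saddle point the reacting atoms form a ring of six atoms, on an exo path.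

Take the sulfur side of the ring, which has C1-S2 measuring 1.90 Å at the reactant end of the path and C1-S2 measuring 2.27 Å at the transition state. The forecast of 2.40 Å for C1-S2 was 0.13 Å too long, which counts as a hit. The oxygen side has C3-O6 measuring 1.45 Å at the reactant end of the path and C3-O6 measuring 2.00 Å at the transition state. The forecast of 2.10 Å for C3-O6 was 0.10 Å too long, which counts as a hit. In the motion across the saddle point, of the stretching of the two breaking bonds in the imaginary mode, C3-O6 makes up 76%.

How far have the bonds come at that point? The charges are IAO charges and the bond orders are of Wiberg's kind, in the IAO basis, at B3LYP-D3(BJ)/def2-SVP. The two breaking bonds show C1-S2 with a bond order of 0.43 at the transition state and C3-O6 with a bond order of 0.38. The carbon chain of the coming diene shows C1-C4 with a bond order of 1.36, C9-C3 with a bond order of 1.44 and C4-C9 with a bond order of 1.40. The ring link between sulfur and oxygen shows O6-S2 with a bond order of 1.11. C1-S2 stands at 51% of its change in bond order, and C3-O6 stands at 60% of its change in bond order. On average the two breaking bonds stand at 55% of their change in bond order. The blind forecast that the transition state would be central holds: the transition state is central.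

The ring oxygen carries -0.56 e on O6 at the reactant end of the path and -0.68 e on O6 at the transition state. The sulfur carries 1.23 e on S2 at the reactant end of the path and 1.26 e on S2 at the transition state.

That leaves the energies. Energies are given in electronic energy at ωB97M-V/def2-TZVP//B3LYP-D3(BJ)/def2-SVP in the gas phase, unless something else is named, and a barrier is counted from the reactant at its lowest located minimum. The overall balance of the step is a reaction energy of 10.0 kcal/mol in electronic energy between the separate, relaxed molecules of the two sides at ωB97M-V/def2-TZVP//B3LYP-D3(BJ)/def2-SVP in the gas phase.

Next come the surroundings. Going from the gas phase to the SMD (solvation model based on density) continuum model of acetonitrile at B3LYP-D3(BJ)/def2-SVP, in electronic energy, moves the barrier, counted from the reactant at its lowest located minimum, by 0.3 kcal/mol, which counts as about the same. Going from the gas phase to the SMD (solvation model based on density) continuum model of toluene at B3LYP-D3(BJ)/def2-SVP, in electronic energy, moves the barrier, counted from the reactant at its lowest located minimum, by 0.4 kcal/mol, which counts as about the same.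

The last question is the climb itself. With the saddle point and the minima on both sides kept as optimised at B3LYP-D3(BJ)/def2-SVP, the barrier in electronic energy above the reactant at its lowest located minimum in the gas phase comes to 19.1 kcal/mol at B3LYP-D3(BJ)/def2-SVP, 28.6 kcal/mol at M06-2X/6-31G(d), 27.4 kcal/mol at ωB97X-D/def2-SVP, 23.7 kcal/mol at ωB97X-D/def2-TZVP and 24.8 kcal/mol at ωB97M-V/def2-TZVP. The blind forecast of 21.0 kcal/mol for the barrier in electronic energy above the reactant at its lowest located minimum at ωB97M-V/def2-TZVP//B3LYP-D3(BJ)/def2-SVP in the gas phase was 3.8 kcal/mol too low.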